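In the addition `[CH:9]#[N+:8][CH2-:7].CC[C:4](C=O)=[CH2:3]>>CC[C@@:4]1(C=O)[CH2:7][N:8]=[CH:9][CH2:3]1`, what does a methyl group in place of the hydrogen on C9 do to the barrier and to the transition state?

In `[CH:9]#[N+:8][CH2-:7]`, C9 carries a hydrogen, C7 is a methylene end, and N8 stands between them. In the partner `CC[C:4](C=O)=[CH2:3]`, C3 is a terminal methylene and C4 carries the ethyl group and the aldehyde group. The methyl member starts from `C[C:9]#[N+:8][CH2-:7]`, with a methyl group on C9 and the partner unchanged. Two bonds form, C9-C3 and C7-C4, while C3-C4 drops to a single bond and N8-C9 drops from a triple to a double bond. The varied group sits on C9, one of the atoms that receive a new bond. The product of the hydrogen member, `CC[C@]1(C=O)CC=NC1`, holds a five-membered ring.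

The forecaster reasoned that the methyl group would act in two opposing ways. It reasoned that donation from the methyl group into the ylide would strengthen the interaction with the partner. It argued that the methyl group would also stabilise the linear ylide, so that more energy would be spent bending C9. The methyl group on C9 should also press on the approaching C3. The forecaster concluded that the cost would outweigh the gain and that the barrier of the hydrogen member would lie below the other by a gap.

The level is ωB97M-V/def2-TZVP//B3LYP-D3(BJ)/def2-SVP in the gas phase, the energies are given in electronic energy and a barrier is counted from the separated molecules, unless something else is named. On the order of the two members, the blind forecast that the hydrogen member would have the lower barrier does not hold: the barrier in electronic energy above the separated molecules at ωB97M-V/def2-TZVP//B3LYP-D3(BJ)/def2-SVP in the gas phase for the methyl member, 0.5 kcal/mol, is lower than that for the hydrogen member, 2.3 kcal/mol. The blind forecast of 1.2 kcal/mol for the gap by which the hydrogen member would lie below the other, both barriers taken in electronic energy above the separated molecules at ωB97M-V/def2-TZVP//B3LYP-D3(BJ)/def2-SVP in the gas phase, came out 3.0 kcal/mol too large. In the calculation, the barrier in electronic energy above the separated molecules at ωB97M-V/def2-TZVP//B3LYP-D3(BJ)/def2-SVP in the gas phase of the methyl member lies 1.8 kcal/mol below that of the hydrogen member.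

Now the two transition states. By bond order is meant the Wiberg bond order in the IAO basis, by charge the IAO charge, at B3LYP-D3(BJ)/def2-SVP. The question goes to the new bond at the changed atom. C9-C3 at the transition state of the methyl member, 2.36 Å, is longer than that bond at the transition state of the hydrogen member, 2.30 Å. The charge on that atom comes beside it: the charge on C9 at the transition state of the hydrogen member, -0.09 e, is more negative than that at the transition state of the methyl member, 0.07 e. The other new bond is C7-C4, at the methylene end, and C7-C4 at the transition state of the hydrogen member, 2.69 Å, is shorter than that bond at the transition state of the methyl member, 2.76 Å. The optimised structures carry a charge of -0.22 e on C7 at the transition state of the hydrogen member and a charge of -0.24 e on C7 at the transition state of the methyl member. The two members are about the same in the charge on C3 and the charge on C4, all at the transition state.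

Each member can also be read on its own: C7-C4 at the transition state of the hydrogen member, 2.69 Å, is longer than C9-C3, 2.30 Å, and C7-C4 at the transition state of the methyl member, 2.76 Å, is longer than C9-C3, 2.36 Å. As for the position on the path, the transition state is early in both members. At the end of the step, the reaction energy in electronic energy between the separate, relaxed molecules of the two sides at ωB97M-V/def2-TZVP//B3LYP-D3(BJ)/def2-SVP in the gas phase for the methyl member, -75.4 kcal/mol, is lower than that for the hydrogen member, -72.9 kcal/mol.

Does the C7-C4 distance at the transition state go along with the barrier in this pair?

In this pair the lower barrier in electronic energy above the separated molecules at ωB97M-V/def2-TZVP//B3LYP-D3(BJ)/def2-SVP in the gas phase goes with the longer C7-C4 distance at the transition state.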